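Question: for the ring-forming addition of `[CH2:1]=[CH:7][C:3](=[CH2:4])Br` to `[CH2:2]=[C:5]1CCOC1=O`, how high is the barrier at each level at which the stationary points were evaluated?

The bonds change in a ring of six reacting atoms at the saddle point: C1, C7, C3 and C4 from the bromine-bearing partner, C2 and C5 from the lactone partner. The labelled reaction is `Br[C:3]([CH:7]=[CH2:1])=[CH2:4].O=C1OCC[C:5]1=[CH2:2]>>O=C1OCC[C@:5]12[CH2:1][CH:7]=[C:3](Br)[CH2:4][CH2:2]2`. In the first molecule C3 carries the bromine, and the chain runs from the methylene end C1 through C7 and C3 to the methylene end C4. In the second molecule C5 is a ring carbon next to the carbonyl group, and C2 is the methylene carbon attached to it outside the lactone ring. Two bonds form: C1-C5 forms and C4-C2 forms. C7-C3 rises to a double bond. C1-C7 drops to a single bond, C3-C4 drops to a single bond, and C5-C2 drops to a single bond. C5 then belongs to both rings of the product `O=C1OCC[C@]12CC=C(Br)CC2`, a spiro centre. The saddle point has the endo shape.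

The saddle point and the minima on both sides were optimised at B3LYP-D3(BJ)/def2-SVP in the gas phase; every other level is a single point on those structures. A word on conventions comes next: unless something else is named, an energy here is an electronic energy at B3LYP-D3(BJ)/def2-SVP in the gas phase, and a barrier is counted from the separated molecules.

How high is the climb at the level of the geometries, and what does the step give back? The calculation finds a 10.7 kcal/mol barrier in electronic energy above the separated molecules at B3LYP-D3(BJ)/def2-SVP in the gas phase. The product side comes out with a reaction energy of -48.4 kcal/mol in electronic energy between the separate, relaxed molecules of the two sides at B3LYP-D3(BJ)/def2-SVP in the gas phase.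

What does the second level with the same basis set give? The single points yield a 14.9 kcal/mol barrier in electronic energy above the separated molecules at ωB97X-D/def2-SVP//B3LYP-D3(BJ)/def2-SVP in the gas phase. Against the geometry's own level, in electronic energy in the gas phase, the change from B3LYP-D3(BJ)/def2-SVP to ωB97X-D/def2-SVP//B3LYP-D3(BJ)/def2-SVP raises the barrier, counted from the separated molecules, by 4.1 kcal/mol. For the whole step this level has a reaction energy of -56.6 kcal/mol in electronic energy between the separate, relaxed molecules of the two sides at ωB97X-D/def2-SVP//B3LYP-D3(BJ)/def2-SVP in the gas phase.

What does the third level give? Here the result is an 18.0 kcal/mol barrier in electronic energy above the separated molecules at ωB97M-V/def2-TZVP//B3LYP-D3(BJ)/def2-SVP in the gas phase. The step as a whole comes with a reaction energy of -49.5 kcal/mol in electronic energy between the separate, relaxed molecules of the two sides at ωB97M-V/def2-TZVP//B3LYP-D3(BJ)/def2-SVP in the gas phase. As for the shift, in electronic energy in the gas phase, the change from B3LYP-D3(BJ)/def2-SVP to ωB97M-V/def2-TZVP//B3LYP-D3(BJ)/def2-SVP raises the barrier, counted from the separated molecules, by 7.2 kcal/mol.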